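In the plain ketene `[CH2:9]=[C:3]=O`, C3 carries the oxygen and is double-bonded to the methylene end, C9, which bears two hydrogens and no other group. In the second ketene `CS[CH:5]=[C:6]=O`, C6 carries the oxygen and is double-bonded to C5. C5 bears one hydrogen and a methylthio group, attached through its sulfur, and that sulfur also holds a methyl group. Each partner has a carbon-carbon double bond and a carbon-oxygen double bond that share one carbon: C3 in the plain ketene, C6 in the other. The labelled reaction is `O=[C:3]=[CH2:9].CS[CH:5]=[C:6]=O>>CS[C@H:5]1[C:3](=O)[CH2:9][C:6]1=O`.

The step drawn here, read from left to right, is a [2+2] cycloaddition of two ketenes to a cyclobutane-1,3-dione.

The product `CS[CH:5]1[C:3](=O)[CH2:9][C:6]1=O` is a four-membered ring of carbon atoms with two carbonyl groups across from each other. The methylthio group stays on C5, which is now joined to C3 and C6, and the methylene carbon C9 links C3 and C6 on the other side of the ring. The new bonds are C9-C6 and C3-C5. C9-C3 drops to a single bond, and C5-C6 drops to a single bond.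

Which of the two new bonds should come first? The forecaster reasoned, mistakenly, that the sulfur lone pair would push electron density onto C5 and make that terminal carbon strongly nucleophilic; such donation in fact goes toward the far carbon of the double bond, C6. It reasoned that the central carbon C3 would be the electrophilic site of the plain ketene. On that reasoning one would expect C3-C5 to be the first contact. In that picture C6 should be a weaker acceptor because the sulfur would feed it too, and the mistaken premise about C5 implied that C9 should be a weaker nucleophile than C5. The forecaster concluded that C9-C6 would lag behind and close only once C3-C5 was largely in place. In the forecaster's view, charge would have to build up on both fragments for that second closure. The forecaster pictured a single saddle point with C9-C6 still long there. It expected the path to run in two stages. The saddle point should sit at a central position, with the first bond partly formed and the ring still open. The forecaster assumed that the sulfur group would lower the barrier appreciably.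

Before any number, the level is B3LYP-D3(BJ)/def2-SVP in the gas phase and the energies are given in electronic energy, unless something else is named; a barrier is counted from the complex of the two partners. Bond orders are Wiberg bond orders in the IAO basis.

The two contacts to follow are C9-C6 and C3-C5, each between carbons of different partners. 2% into the stretch of the path in which the bonds change, the electronic energy at B3LYP-D3(BJ)/def2-SVP in the gas phase stands at 9.7 kcal/mol above the complex of the two partners; C9-C6 is 2.43 Å long (bond order 0.11), C3-C5 is 3.04 Å long (0.01).

How high is the saddle point of this step? The calculation finds a barrier of 17.2 kcal/mol in electronic energy above the complex of the two partners at B3LYP-D3(BJ)/def2-SVP in the gas phase. Beside it stands a barrier of 21.4 kcal/mol in electronic energy above the complex of the two partners at ωB97M-V/def2-TZVP//B3LYP-D3(BJ)/def2-SVP in the gas phase. As to that height, the blind forecast of 22.0 kcal/mol for the barrier in electronic energy above the complex of the two partners at B3LYP-D3(BJ)/def2-SVP in the gas phase was 4.8 kcal/mol too high.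

Where on the path does this saddle point lie? The transition state lies at 29% of the stretch of the path in which the bonds change. What do the same two contacts look like there? 29% into the stretch of the path in which the bonds change, the electronic energy at B3LYP-D3(BJ)/def2-SVP in the gas phase stands at 17.2 kcal/mol above the complex of the two partners; C9-C6 is 1.73 Å long (bond order 0.64), C3-C5 is 2.78 Å long (0.12). C9-C6 is further along than C3-C5 at the transition state. The blind forecast that the transition state would be central does not hold: judged by how far the bond changes have come, the transition state is early.

Do the two bonds change together or one after the other? C9-C6 reaches half of its change at 22% of the stretch of the path in which the bonds change, and C3-C5 reaches half of its change at 61% of that stretch. The blind forecast that C3-C5 would change before C9-C6 along the path does not hold: along the path C9-C6 changes before C3-C5. On the shape of the path, the forecast that the path would run in two stages does not hold: along the path the bonds change in one stage.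

Beyond the saddle point, the next place to look is the same pair of contacts once more, with the attention on C3-C5. 49% into the stretch of the path in which the bonds change, the electronic energy at B3LYP-D3(BJ)/def2-SVP in the gas phase stands at 13.7 kcal/mol above the complex of the two partners; C9-C6 is 1.59 Å long (bond order 0.84), C3-C5 is 2.39 Å long (0.35). The point at 49% of that stretch is not the path's end: its energy stands 34.0 kcal/mol above the minimum at the product end of the path. The step comes with a reaction energy in electronic energy between the minima at the two ends of the path at B3LYP-D3(BJ)/def2-SVP in the gas phase that comes to -20.3 kcal/mol.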